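How far along its path does the saddle point of this step lie, and does that go with the other steps of its class?

Let us take it from the structures, reading which groups sit at the reacting atoms in the reaction as drawn: `[BH3-:3][NH3+:7].C/[CH:9]=[N:6]/C>>[BH2:3][NH2:7].C[CH2:9][NH:6]C`. On the left stands the amine borane `[BH3-:3][NH3+:7]`. Its boron, B3, and its nitrogen, N7, are joined to each other, and beside that link each of the two bears hydrogens alone, three apiece. One of those on B3 is named H3, and one of those on N7 is named H7. The drawing gives B3 a formal negative charge and N7 a formal positive one. Next to it stands the imine `C/[CH:9]=[N:6]/C`. Here C9 and N6 are joined by a double bond. C9 bears a methyl group and one hydrogen, and N6 bears a methyl group of its own. Those two methyl groups are the only carbon groups on the atoms that react.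

As drawn, from left to right, this step is a transfer of two hydrogens from an amine borane to an imine.

Now follow the named atoms across the arrow. H7 sits on N7 on the left and on N6 on the right: H7-N7 breaks and H7-N6 forms. H3 sits on B3 on the left and on C9 on the right: B3-H3 breaks and H3-C9 forms. That makes two bonds that form and two that break. The nitrogen of the imine takes one hydrogen, and its carbon takes the other. C9-N6 drops to a single bond.

The right side can be read in the same way. In `C[CH2:9][NH:6]C`, C9 bears its methyl group and two hydrogens, the former H3 among them, and has become the methylene of an ethyl group. N6 bears the former H7, its methyl group and that ethyl group. In `[BH2:3][NH2:7]`, B3 and N7 remain joined, each with two hydrogens, and the drawing carries formal charges on neither. The four bonds to keep in view along the path are H7-N6, H3-C9, H7-N7 and B3-H3, all of them in the same step.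

How far a bond has come means the share that it has made of its change in Wiberg bond order between the path's two ends; energies are electronic, at B3LYP-D3(BJ)/def2-SVP, in the gas phase, counted from the complex of the two partners. The barrier comes to 18.4 kcal/mol, the reaction energy to -17.4 kcal/mol. The saddle point in numbers: H7-N6 1.30 Å (bond order 0.43), H3-C9 1.61 Å (bond order 0.27), H7-N7 1.28 Å (bond order 0.47) and B3-H3 1.33 Å (bond order 0.66). 36%: so far, on the mean, the four forming and breaking bonds have come at the saddle point; over 36 steps of the class, computed alike, the median is 38%, and the middle eight tenths run from 36% to 41%: this step lies at the lower edge of that span. These steps split at their median reaction energy, -19.1 kcal/mol: the more downhill half has its saddle points at a median of 38%, the other half at 38%: in this class the two halves do not part clearly; this step is of the less downhill half. Its class beside two others computed alike, in the order of their median reaction energies; each gives that median and the median of how far the bonds have come at the saddle points: a 1,3-dipolar cycloaddition of a nitrone to an alkyne, 223 steps: -43.3 kcal/mol, 31%; this step's class, 36 steps: -19.1 kcal/mol, 38%; a [2+2] cycloreversion of a beta-lactone to a ketene and a carbonyl compound, 143 steps: +25.4 kcal/mol, 62%.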